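Picture what the forecaster had on the desk: the two structures, the bonds that change, the level and the medium, and no number from the calculation at all. You get the same view. Here is the step as drawn: `CC[C:8](=[O:5])/[C:2](Br)=[C:6](/C)[O:1][SiH3:9]>>CC/[C:8]([O:5][SiH3:9])=[C:2](\Br)[C:6](C)=[O:1]`. Read it from left to right. The silyl group sits on O1, and C6 next to it carries a methyl group. C2 in the middle carries the bromine, and C8 carries the ethyl group and the carbonyl oxygen O5. The bond O5-Si9 forms and O1-Si9 breaks. Along the chain, O5-C8 drops to a single bond, C8-C2 rises to a double bond, C2-C6 drops to a single bond and C6-O1 rises to a double bond. As drawn, from left to right, this step is a 1,5-shift of a silyl group between the two oxygens of a silyl enol ether of a 1,3-dicarbonyl compound.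

What would you conclude from that alone? The forecaster reasoned that the two ends would differ only in where the ethyl and methyl groups stand, and it concluded that the reaction should be nearly thermoneutral. The forecaster argued that this symmetry should give a central transition state, with the two silicon-oxygen distances close to each other. How far should those distances stretch? The forecaster pictured silicon bridging both oxygens in a pentacoordinate, trigonal-bipyramidal arrangement, with each bond stretched past a normal single bond. It expected the breaking O1-Si9 bond to be very slightly shorter than the forming O5-Si9 bond, given the small asymmetry between ethyl and methyl. And the barrier? The forecaster thought that silicon would expand its coordination readily, and it judged that this hypervalent arrangement should be stabilized rather than penalized. It expected that ease to keep the barrier of the concerted shift down.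

Now the calculation. It locates a saddle point with a single imaginary frequency of 266i cm-1. Take the bond that breaks. It starts as O1-Si9 at 1.73 Å at the reactant end of the path, and the path then reaches O1-Si9 at 1.90 Å at the transition state. The forecast of 1.98 Å for O1-Si9 came out 0.08 Å too long, which counts as a hit. Now the bond that forms. Its end point is O5-Si9 at 1.73 Å at the product end of the path, and the path passes through O5-Si9 at 1.90 Å at the transition state on its way there. The forecast of 2.02 Å for O5-Si9 came out 0.12 Å too long, which counts as a hit.

Next, the bonds themselves. By bond order is meant the Wiberg bond order in the IAO basis, by charge the IAO charge, at B3LYP-D3(BJ)/def2-SVP. You can read the two silicon-oxygen bonds as a bond order of 0.47 for O5-Si9 at the transition state and a bond order of 0.47 for O1-Si9. Along the carbon chain you find a bond order of 1.32 for C8-C2 and a bond order of 1.33 for C2-C6. The two carbon-oxygen bonds show a bond order of 1.40 for C6-O1 and a bond order of 1.40 for O5-C8. How far has each silicon-oxygen bond come? O5-Si9 has covered 60% of the way to its product bond order, and O1-Si9 has covered 41% of the way to its product bond order. On average the two forming and breaking bonds stand at 51% of their change in bond order, with a synchronicity of 0.81 at the transition state. The blind forecast that the transition state would be central holds: the saddle point is central.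

That leaves the energies. The level is ωB97M-V/def2-TZVP//B3LYP-D3(BJ)/def2-SVP in the gas phase and the energies are given in electronic energy, unless something else is named; a barrier is counted from the minimum at the reactant end of the path. For the overall step, the calculation gives a reaction energy in electronic energy between the minima at the two ends of the path at ωB97M-V/def2-TZVP//B3LYP-D3(BJ)/def2-SVP in the gas phase that comes to 0.6 kcal/mol. And how high is the climb? On the geometries optimised at B3LYP-D3(BJ)/def2-SVP, the saddle point's and those of the minima on both sides, the barrier in electronic energy above the minimum at the reactant end of the path in the gas phase comes to 4.7 kcal/mol at B3LYP-D3(BJ)/def2-SVP, 4.4 kcal/mol at B3LYP/6-31G(d), 3.6 kcal/mol at PBE0-D3(BJ)/def2-SVP, 3.8 kcal/mol at PBE0-D3(BJ)/def2-TZVP and 4.9 kcal/mol at ωB97M-V/def2-TZVP. The blind forecast of 14.0 kcal/mol for the barrier in electronic energy above the minimum at the reactant end of the path at ωB97M-V/def2-TZVP//B3LYP-D3(BJ)/def2-SVP in the gas phase came out 9.1 kcal/mol too high.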